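The groups on and next to the reacting atoms can be read from the labelled equation `CC(C)[C:1]([C:4](C)=[O:9])=[C:3]=[O:8].C[CH:6]=[O:5]>>CC(C)[C:1]1=[C:4](C)[O:9][C@H:6](C)[O:5][C:3]1=[O:8]`. The step drawn here, read from left to right, is a [4+2] cycloaddition of an alpha-oxoketene with a carbonyl compound to a 1,3-dioxin-4-one.

The oxoketene `CC(C)[C:1]([C:4](C)=[O:9])=[C:3]=[O:8]` is built around C1, which has three carbon neighbours: the central carbon of an isopropyl group, the ketene carbon C3 and the acetyl carbon C4. C3 has two neighbours, C1 and O8, and is joined to each by a double bond. C4 bears a methyl group and is doubly bound to O9. The four atoms O9, C4, C1 and C3 form a chain, with O9 at one end and C3 at the other. The aldehyde `C[CH:6]=[O:5]` is acetaldehyde: C6 carries a methyl group and a hydrogen and is doubly bound to O5.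

Two bonds form: O9-C6 forms at one end of the chain, and C3-O5 forms at the other. Within the chain, C4-C1 rises to a double bond, O9-C4 drops to a single bond, and C1-C3 drops to a single bond. In the aldehyde, C6-O5 drops to a single bond. No bond is drawn as broken, and the product contains every atom of both molecules. The drawing says which atoms are joined at the end; it is silent on the sequence of these changes.

The product `CC(C)[C:1]1=[C:4](C)[O:9][C@H:6](C)[O:5][C:3]1=[O:8]` holds a new six-membered ring of C1, C4, O9, C6, O5 and C3. C6 now bears its methyl group, its hydrogen and both ring oxygens, and it is a stereocentre, drawn with one configuration. C3 bears O8 outside the ring as a carbonyl oxygen and has O5 as its new ring neighbour.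

Counted from the separated molecules; in this class two molecules meet at the saddle point; all at B3LYP-D3(BJ)/def2-SVP in the gas phase, the geometries and harmonic frequencies too. Vibrations keep half a quantum each even at absolute zero: the zero-point energy; its change on the way to the saddle point goes into the barrier. The barrier goes from 3.0 kcal/mol in electronic energy to 4.9 kcal/mol with zero-point energy: by +1.9 kcal/mol. 66 reactions counted for the class: a median correction of +1.8 kcal/mol, four in five between +1.4 kcal/mol and +2.2 kcal/mol. Among these reactions a correction of +1.8 kcal/mol brought the electronic barrier to the one with zero-point energy, within a margin of 0.4 kcal/mol, in at least four cases in five. 3.0 kcal/mol plus 1.8 kcal/mol makes 4.8 kcal/mol; computed: 4.9 kcal/mol; the gap, 0.1 kcal/mol, lies inside the margin.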